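Two bonds have to be made in `c1csc([C:4]#[N+:5][O-:1])c1.CN(C)C(=O)[C:8]#[N:3]>>CN(C)C(=O)[c:8]1[o:1][n:5][c:4](-c2cccs2)[n:3]1`: C4-N3 and O1-C8. The step drawn here, read from left to right, is a 1,3-dipolar cycloaddition of a nitrile oxide to a cyano group. O1 has to reach C8, which carries the dimethylamide group, and N3 has to reach C4, which carries the thiophene ring. Nothing has to be cut outright: C4-N5 and N3-C8 are drawn as triple bonds on the left and end up as bonds of the new ring on the right. On the left N5 carries a formal plus charge and O1 a formal minus charge, and on the right both charges are gone. C4, N5, O1, C8 and N3 now make up a five-membered ring.

How high is the climb to the saddle point on this path? And when somebody quotes me that barrier, which energy do they mean, and counted from where?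

To put a number on it, the level is ωB97M-V/def2-TZVP//B3LYP-D3(BJ)/def2-SVP in the gas phase, the energies are given in electronic energy and a barrier is counted from the separated molecules, unless something else is named. On that basis the step has an 11.6 kcal/mol barrier at ωB97M-V/def2-TZVP//B3LYP-D3(BJ)/def2-SVP in the gas phase, in electronic energy, above the separated molecules.

That is the bare starting figure, and I go through the other kinds of energy one at a time. Zero-point energy is the vibrational energy that a molecule keeps even in its lowest state. With that term included, the step has a 12.0 kcal/mol barrier at ωB97M-V/def2-TZVP//B3LYP-D3(BJ)/def2-SVP in the gas phase, in electronic energy with zero-point energy, above the separated molecules. Enthalpy brings an 11.8 kcal/mol barrier at ωB97M-V/def2-TZVP//B3LYP-D3(BJ)/def2-SVP in the gas phase, in enthalpy, above the separated molecules. Free energy comes out as a 24.2 kcal/mol barrier at ωB97M-V/def2-TZVP//B3LYP-D3(BJ)/def2-SVP in the gas phase, in free energy (harmonic, 1 atm), above the separated molecules. Handling the low modes separately gives a 25.6 kcal/mol barrier at ωB97M-V/def2-TZVP//B3LYP-D3(BJ)/def2-SVP in the gas phase, in free energy (low modes after Grimme, 1 atm), above the separated molecules. Changing the standard state as well leaves me with a 23.7 kcal/mol barrier at ωB97M-V/def2-TZVP//B3LYP-D3(BJ)/def2-SVP in the gas phase, in free energy (low modes after Grimme, 1 M), above the separated molecules.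

Now the zero of the count. The same saddle point also has a 19.5 kcal/mol barrier at ωB97M-V/def2-TZVP//B3LYP-D3(BJ)/def2-SVP in the gas phase, in electronic energy, above the complex of the two partners. On the free-energy side, the complex gives a 20.2 kcal/mol barrier at ωB97M-V/def2-TZVP//B3LYP-D3(BJ)/def2-SVP in the gas phase, in free energy (low modes after Grimme, 1 atm), above the complex of the two partners. Counted from the complex of the two partners the barrier in electronic energy at B3LYP-D3(BJ)/def2-SVP in the gas phase is 9.7 kcal/mol higher than counted from the separated molecules. The depth of the complex is no sharp number here: in a double-zeta basis close partners borrow each other's basis functions, and that lowers both the complex and the transition state by a few kcal/mol against the separated molecules.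

Where does the path end up, once the ring is closed? The step has a -50.6 kcal/mol reaction energy at ωB97M-V/def2-TZVP//B3LYP-D3(BJ)/def2-SVP in the gas phase, in electronic energy, between the minima at the two ends of the path. The calculation also shows a -42.7 kcal/mol reaction energy at B3LYP-D3(BJ)/def2-SVP in the gas phase, in electronic energy, between the minima at the two ends of the path.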